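Let's begin with what we have on the board: `C[C@H:3]1[CH:5]=[C:4](C(F)(F)F)[CH2:8][S:1]1(=O)=O` and `C[C@@H:3]1[CH:5]=[C:4](C(F)(F)F)[CH2:8][S:1]1(=O)=O`. Each molecule is a five-membered ring. Sulfur S1 carries two oxygens and is bonded to two carbons, C3 and C8. C3 carries a methyl group and one hydrogen, while C8 is a plain methylene with two hydrogens. C3 is also bonded to C5, which bears one hydrogen, and C5 is double-bonded to C4. C4 carries the trifluoromethyl group and is bonded to C8. We see one stereocentre, C3, and the two drawings have opposite configurations there. They are mirror images, and the hand drawn is arbitrary: either enantiomer can take either of the two paths that follow.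

Now we write down what has to change, and it is the same on both sides of the fork. C3-S1 breaks and C8-S1 breaks, and the sulfur leaves with its two oxygens as sulfur dioxide. C3-C5 rises to a double bond, C4-C8 rises to a double bond, and C5-C4 drops to a single bond. The bonds therefore give us no fork at all, and we name each path by its alkene. The Z-alkene path is `C[C@H:3]1[CH:5]=[C:4](C(F)(F)F)[CH2:8][S:1]1(=O)=O>>C/[CH:3]=[CH:5]\[C:4](C(F)(F)F)=[CH2:8].O=[S:1]=O`, and the E-alkene path is `C[C@@H:3]1[CH:5]=[C:4](C(F)(F)F)[CH2:8][S:1]1(=O)=O>>C/[CH:3]=[CH:5]/[C:4](C(F)(F)F)=[CH2:8].O=[S:1]=O`. Both end in a diene with the trifluoromethyl group on C4 and a methylene end at C8. In the Z-alkene the methyl group and C4 stand cis across the C3-C5 double bond, and in the E-alkene they stand trans.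

What would one expect from these drawings alone? The forecaster reasoned that the whole difference would lie in the transition state. It reasoned that this difference would hang on which way C3 rotates as its bond to sulfur departs. The forecaster pictured the methyl group swinging outward on the way to the E-alkene. The forecaster pictured the methyl group swinging inward on the way to the Z-alkene. That inward methyl group should be pushed toward the hydrogens on C8, and the contact should build up as the bonds loosen. The trifluoromethyl group on C4 should matter to both transition states alike. The forecaster expected that the E-alkene path would have the lower barrier. The gap was guessed at the amount that forcing a methyl group inward should come to.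

Before any energy goes on the board, we fix the convention: unless something else is named, an energy here is an electronic energy at ωB97M-V/def2-TZVP on geometries from B3LYP-D3(BJ)/def2-SVP in the gas phase, and a barrier is counted from the reactant at its lowest located minimum. As for the ordering of the two paths, the blind forecast that the E-alkene path would have the lower barrier holds: the barrier in electronic energy above the reactant at its lowest located minimum at ωB97M-V/def2-TZVP//B3LYP-D3(BJ)/def2-SVP in the gas phase on the E-alkene path, 33.3 kcal/mol, is lower than that on the Z-alkene path, 38.7 kcal/mol. The blind forecast of 3.0 kcal/mol for the gap by which the E-alkene path would lie below the other, both barriers taken in electronic energy above the reactant at its lowest located minimum at ωB97M-V/def2-TZVP//B3LYP-D3(BJ)/def2-SVP in the gas phase, came out 2.4 kcal/mol too small. Written as one difference, the barrier in electronic energy above the reactant at its lowest located minimum at ωB97M-V/def2-TZVP//B3LYP-D3(BJ)/def2-SVP in the gas phase of the E-alkene path lies 5.4 kcal/mol below that of the Z-alkene path. The E-alkene path is favoured over the Z-alkene path, of the paths computed.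

Now we look inside the two saddle points. Bond orders are Wiberg bond orders in the IAO basis and charges are IAO charges, at B3LYP-D3(BJ)/def2-SVP. How far have C3-S1 and C8-S1 come there, and what charges do C3, C8 and S1 carry? The transition state is central in both paths, and the two paths are about the same in the mean share of their change in bond order that the two breaking bonds have made, the charge on C3, the charge on C8, the charge on S1 and the synchronicity, all at the transition state.

What do the two paths end at, once the diene and the sulfur dioxide have parted? The reaction energy in electronic energy between the separate, relaxed molecules of the two sides at ωB97M-V/def2-TZVP//B3LYP-D3(BJ)/def2-SVP in the gas phase on the E-alkene path, 16.4 kcal/mol, is lower than that on the Z-alkene path, 18.6 kcal/mol. One pair of barriers remains for us to write beside the others: the barrier in electronic energy above the reactant at its lowest located minimum at B3LYP-D3(BJ)/def2-SVP in the gas phase on the Z-alkene path, 24.0 kcal/mol, is higher than that on the E-alkene path, 20.1 kcal/mol.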